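`C[C:5](C)=[CH:7]C(F)F.CC(C)[C:2](=[O:10])[O:1][OH:6]`

What sits at the reacting atoms? In the alkene the double bond joins C5, which carries two methyl groups, to C7, which carries one hydrogen and a difluoromethyl group. In the peracid the oxygen O6 bears H6 and is bonded to O1, and O1 stands on C2. C2 also bears an isopropyl group and the doubly bonded O10.

The step as drawn is `C[C:5](C)=[CH:7]C(F)F.CC(C)[C:2](=[O:10])[O:1][OH:6]>>C[C:5]1(C)[C@H:7](C(F)F)[O:6]1.CC(C)[C:2]([OH:10])=[O:1]`.

As drawn, from left to right, this step is an epoxidation of an alkene by a peracid (the Prilezhaev reaction).

What has to change? Three bonds must form, C5-O6, C7-O6 and H6-O10, and two must break, O6-H6 and O6-O1.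

What could be foreseen from the structures alone? The forecaster reasoned that the two methyl groups on C5 would make the double bond electron rich and ease the approach of the oxygen. It reasoned that the difluoromethyl group on C7 would pull the other way and make the alkene a poorer nucleophile. The forecaster judged that the two methyls would roughly outweigh the one difluoromethyl group. The forecaster expected the fluorines to push the barrier toward the upper part of the range it assumed for a concerted oxygen transfer. The forecaster reasoned that trading a weak oxygen-oxygen bond and a carbon-carbon pi bond for two new carbon-oxygen bonds would release energy.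

What has to be fixed before any number can be weighed? The level is ωB97M-V/def2-TZVP//B3LYP-D3(BJ)/def2-SVP in the gas phase, the energies are given in electronic energy and a barrier is counted from the separated molecules, unless something else is named.

How high, then, is the saddle point? The calculation places it at a barrier of 22.5 kcal/mol above the separated molecules, in electronic energy at ωB97M-V/def2-TZVP//B3LYP-D3(BJ)/def2-SVP in the gas phase.

The blind forecast of 16.0 kcal/mol for the barrier in electronic energy above the separated molecules at ωB97M-V/def2-TZVP//B3LYP-D3(BJ)/def2-SVP in the gas phase lies 6.5 kcal/mol under the calculated value.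

Is that one figure the barrier, though? Zero-point motion yields a barrier of 21.9 kcal/mol above the separated molecules, in electronic energy with zero-point energy at ωB97M-V/def2-TZVP//B3LYP-D3(BJ)/def2-SVP in the gas phase. Enthalpy brings a barrier of 22.1 kcal/mol above the separated molecules, in enthalpy at ωB97M-V/def2-TZVP//B3LYP-D3(BJ)/def2-SVP in the gas phase. Free energy in the harmonic treatment comes to a barrier of 33.3 kcal/mol above the separated molecules, in free energy (harmonic, 1 atm) at ωB97M-V/def2-TZVP//B3LYP-D3(BJ)/def2-SVP in the gas phase. The other standard state gives a barrier of 31.4 kcal/mol above the separated molecules, in free energy (harmonic, 1 M) at ωB97M-V/def2-TZVP//B3LYP-D3(BJ)/def2-SVP in the gas phase.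

What of the soft vibrations? The treatment of low modes after Grimme places each vibration's entropy between that of a harmonic oscillator and that of a free rotor, the softer the vibration the closer to the rotor, and it keeps zero-point energy and enthalpy harmonic. That treatment yields a barrier of 34.9 kcal/mol above the separated molecules, in free energy (low modes after Grimme, 1 atm) at ωB97M-V/def2-TZVP//B3LYP-D3(BJ)/def2-SVP in the gas phase. Its counterpart for the other standard state is a barrier of 33.0 kcal/mol above the separated molecules, in free energy (low modes after Grimme, 1 M) at ωB97M-V/def2-TZVP//B3LYP-D3(BJ)/def2-SVP in the gas phase.

How far does the figure rest on the method? One set of structures, the saddle point and the minima on both sides as optimised at B3LYP-D3(BJ)/def2-SVP, gives a barrier in electronic energy above the separated molecules in the gas phase of 10.3 kcal/mol at B3LYP-D3(BJ)/def2-SVP, 23.7 kcal/mol at M06-2X/6-31G(d), 19.9 kcal/mol at ωB97X-D/6-311+G(d,p), 22.8 kcal/mol at ωB97X-D/def2-TZVP and 22.5 kcal/mol at ωB97M-V/def2-TZVP.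

Does a continuum medium alter the picture? Going from the gas phase to the SMD (solvation model based on density) continuum model of acetonitrile at B3LYP-D3(BJ)/def2-SVP, in electronic energy, moves the barrier, counted from the separated molecules, by 0.3 kcal/mol: the two values count as about the same. For the other solvent, going from the gas phase to the SMD (solvation model based on density) continuum model of toluene at B3LYP-D3(BJ)/def2-SVP, in electronic energy, moves the barrier, counted from the separated molecules, by 0.6 kcal/mol: the two values count as about the same.

Where does the step lead? The path closes with a reaction energy that comes to -55.2 kcal/mol between the minima at the two ends of the path, in electronic energy at ωB97M-V/def2-TZVP//B3LYP-D3(BJ)/def2-SVP in the gas phase. The two sides yield a reaction energy that comes to -51.6 kcal/mol between the separate, relaxed molecules of the two sides, in electronic energy at ωB97M-V/def2-TZVP//B3LYP-D3(BJ)/def2-SVP in the gas phase.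

The blind forecast of -52.0 kcal/mol for the reaction energy in electronic energy between the separate, relaxed molecules of the two sides at ωB97M-V/def2-TZVP//B3LYP-D3(BJ)/def2-SVP in the gas phase lies 0.4 kcal/mol under the calculated value and counts as a hit.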